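Let us put the groups on the board before anything else. Here is the methoxycarbonyl member as drawn: `COC(=O)[C:5](C)=[N+:7]=[N-:6].FC[C:8]#[CH:2]>>COC(=O)[C@:5]1(C)[N:7]=[N:6][C:8](CF)=[CH:2]1`. C5, the carbon end of the diazo unit, carries a methyl group and a methoxycarbonyl group. N7 is the central nitrogen and N6 the terminal one. On the alkyne, C8 carries the fluoromethyl group and C2 carries a hydrogen.

All four members share this plan. Two bonds form in the same step, C5-C2 and N6-C8, and the reacting atoms make a ring of five atoms. The alkyne stays the same throughout, and so does the methyl group on C5. What we vary is the second group on C5, and it is attached directly to a reacting atom. We can sort the members by the atom that this group puts on C5. The methoxycarbonyl member and the acetyl member `CC(=O)C(C)=[N+]=[N-]` both put a carbonyl carbon there. The phenyl member `CC(=[N+]=[N-])c1ccccc1` puts a ring carbon there, and the ethyl member `CCC(C)=[N+]=[N-]` puts a methylene carbon.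

What might we make of these drawings with no computer at hand? The forecaster reasoned that the filled orbital of the dipole would donate into the empty orbital of the alkyne. It reasoned that anything delocalising the negative charge of C5 and stabilising the diazo compound would raise the barrier. An alkyl group at C5 should be a weak donor and should leave the diazo compound unconjugated and reactive. A phenyl group should conjugate with C5 and spread the charge into its ring. A carbonyl group on C5 should stabilise the diazo compound strongly by delocalising charge onto oxygen. The forecaster thought that the acetyl group would be the stronger acceptor, because the ester oxygen would donate back into its carbonyl. The forecaster concluded that the barriers would rise from the ethyl member to the phenyl member to the methoxycarbonyl member to the acetyl member.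

Now we bring in the calculation. The setting, unless another is named: electronic energy, ωB97M-V/def2-TZVP//B3LYP-D3(BJ)/def2-SVP, the gas phase, with a barrier measured from the separated molecules.

The blind forecast that the barriers would rise in the order the ethyl member, the phenyl member, the methoxycarbonyl member and the acetyl member holds as far as the calculation tells them apart: in rising order of the barrier in electronic energy above the separated molecules at ωB97M-V/def2-TZVP//B3LYP-D3(BJ)/def2-SVP in the gas phase: the ethyl member, 7.7 kcal/mol; the phenyl member, 11.7 kcal/mol; the acetyl member, 13.7 kcal/mol, and the methoxycarbonyl member, 14.3 kcal/mol, about the same.

Across the four members the calculation finds a range of 6.6 kcal/mol between the lowest and the highest value of the barrier in electronic energy above the separated molecules at ωB97M-V/def2-TZVP//B3LYP-D3(BJ)/def2-SVP in the gas phase in the series.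

Our next quantity is the energy of the whole reaction, from the two molecules to the ring. In rising order of the reaction energy in electronic energy between the separate, relaxed molecules of the two sides at ωB97M-V/def2-TZVP//B3LYP-D3(BJ)/def2-SVP in the gas phase: the ethyl member, -62.6 kcal/mol; the phenyl member, -55.4 kcal/mol; the acetyl member, -51.7 kcal/mol, and the methoxycarbonyl member, -51.2 kcal/mol, about the same.

Does the reaction energy go along with the barrier here?

Among the four members, in every pair that differs in both, the lower barrier in electronic energy above the separated molecules at ωB97M-V/def2-TZVP//B3LYP-D3(BJ)/def2-SVP in the gas phase goes with the lower reaction energy between the separate, relaxed molecules of the two sides.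

Now we turn to the geometry at the saddle point, and we take one forming bond on the board. In rising order of the length of N6-C8 at the transition state: the acetyl member, 2.30 Å, and the methoxycarbonyl member, 2.31 Å, and the phenyl member, 2.33 Å, about the same; the ethyl member, 2.43 Å.

For the bonds themselves we need a scale. Bond orders are Wiberg bond orders in the IAO basis, at B3LYP-D3(BJ)/def2-SVP. The transition state is early in all four members.

How far have the forming bonds got, member by member? On average the two forming bonds stand at 23% of their change in bond order at the transition state of the ethyl member, and on average the two forming bonds stand at 26% of their change in bond order at the transition state of the phenyl member. On average the two forming bonds stand at 27% of their change in bond order at the transition state of the acetyl member, and on average the two forming bonds stand at 28% of their change in bond order at the transition state of the methoxycarbonyl member.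

And how evenly do the two forming bonds change? For the first pair we read a synchronicity of 0.78 at the transition state of the ethyl member and a synchronicity of 0.83 at the transition state of the phenyl member. For the other pair we read a synchronicity of 0.85 at the transition state of the acetyl member and a synchronicity of 0.85 at the transition state of the methoxycarbonyl member.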